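`C/[CH:8]=[S+:1]/[O-:5].CC(C)(C)C(=O)[CH:4]=[CH2:9]`

You have two bonds to make, C8-C4 and O5-C9, in this reaction: `C/[CH:8]=[S+:1]/[O-:5].CC(C)(C)C(=O)[CH:4]=[CH2:9]>>CC(C)(C)C(=O)[C@H:4]1[C@H:8](C)[S:1][O:5][CH2:9]1`. As drawn, from left to right, this step is a 1,3-dipolar cycloaddition of a sulfine (a thiocarbonyl oxide) to an alkene. This sulfine has two forms, and this step starts from the one with the larger group on carbon across from the oxygen; its barrier and reaction energy count from that form alone. What do you have in front of you? The sulfine is a three-atom chain of C8, S1 and O5. C8 carries a methyl group and one hydrogen and is double-bonded to S1; S1 carries the formal positive charge, and O5, singly bonded to it, carries the formal negative charge. The alkene is a vinyl ketone: C9 is its methylene end, and C4 carries one hydrogen and the carbonyl group, whose carbon also bears a tert-butyl group. What else changes? In the same step C8-S1 drops to a single bond, and C4-C9 drops to a single bond as well. What do you get? You get a five-membered ring of sulfur, oxygen and three carbons, with no formal charges, a methyl group on C8 and the tert-butyl ketone group on C4. And the saddle point? It is exo and s-cis: the reacting atoms form a ring of five atoms, and the carbonyl oxygen on C4 lies on the same side of its bond to C4 as the double bond C4-C9. Both barriers count from the separated molecules, at B3LYP-D3(BJ)/def2-SVP, with geometries and harmonic frequencies of that level, as ideal gases at 298.15 K and 1 atm each; in this class two molecules meet at the saddle point. To the electronic barrier are added the changes in zero-point energy and thermal enthalpy and the entropy term, which is minus the temperature times the change in entropy. This step has an electronic barrier of 5.4 kcal/mol; in free energy it stands at 20.2 kcal/mol: a correction of +14.8 kcal/mol. Taken alone the entropy term amounts to +13.8 kcal/mol; joining two freely moving molecules into one unit at the saddle point trades translation and rotation for vibration. Among 491 steps of this class the correction runs from +14.0 kcal/mol to +15.8 kcal/mol in four cases of five, with +14.9 kcal/mol as its median; the step told here lies inside that range. A margin of 0.9 kcal/mol around the electronic barrier plus 14.9 kcal/mol took in at least four in five of these steps: keep it for a further step. Tried on this step: 5.4 kcal/mol and 14.9 kcal/mol add up to 20.3 kcal/mol; the calculation gives 20.2 kcal/mol: 0.1 kcal/mol off, inside the margin. The def2-SVP basis is too small for the bonds of oxidised sulfur. This step's electronic barrier is better taken from ωB97M-V/def2-TZVP, which on the same geometries gives 16.6 kcal/mol.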